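`CC(=O)[C:7](C)=[N+:3]=[N-:9].CCC[C:2]#[N:4]`

What happens to this ring closure when the propyl group on C2 is replaced by a trifluoromethyl group, and which quantity moves along with the barrier when it is?

Good question, and the place to begin is with those two members, drawn out side by side. The propyl member runs `CC(=O)[C:7](C)=[N+:3]=[N-:9].CCC[C:2]#[N:4]>>CCC[C:2]1=[N:4][N:9]=[N:3][C@:7]1(C)C(C)=O`, and the trifluoromethyl member runs `CC(=O)[C:7](C)=[N+:3]=[N-:9].FC(F)(F)[C:2]#[N:4]>>CC(=O)[C@@:7]1(C)[N:3]=[N:9][N:4]=[C:2]1C(F)(F)F`. Read the left-hand sides first. Both start from the same molecule, `CC(=O)[C:7](C)=[N+:3]=[N-:9]`, in which C7 carries a methyl group and an acetyl group and is joined to a chain of two nitrogens, N3 and N9. The second molecule brings the cyano carbon C2 and its nitrogen N4. Now read the right-hand sides. Two bonds form, C7-C2 and N9-N4, and they close a ring of five atoms: C7, C2, N4, N9 and N3. In that ring C7-N3 drops to a single bond, and the triple bond between C2 and N4 is drawn as a double bond.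

The other two members share all of this: the same first molecule, the same two new bonds, the same ring, the same labels. They differ in the group on C2, as drawn in `COC[C:2]#[N:4]` for methoxymethyl and `[N:4]#[C:2]C1OCCO1` for 1,3-dioxolan-2-yl. The change sits right on a reacting atom. In all four members the atom joined to C2 is a carbon, and what differs is what that carbon carries. In the propyl member it bears carbon and hydrogen alone; in the methoxymethyl member it bears one oxygen; in the 1,3-dioxolan-2-yl member it bears two oxygens, both part of a ring of five atoms; in the trifluoromethyl member it bears three fluorines.

That leaves three things to ask in turn. How high is each barrier? Does the energy of the whole step change along with it? And what do the two new bonds look like at the transition state?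

One convention comes before any energy: unless something else is named, barriers are counted from the separated molecules and given in electronic energy, in the gas phase, at ωB97M-V/def2-TZVP//B3LYP-D3(BJ)/def2-SVP. In the calculation, in rising order of the barrier in electronic energy above the separated molecules at ωB97M-V/def2-TZVP//B3LYP-D3(BJ)/def2-SVP in the gas phase: the trifluoromethyl member, 16.0 kcal/mol; the 1,3-dioxolan-2-yl member, 19.1 kcal/mol; the methoxymethyl member, 22.0 kcal/mol; the propyl member, 24.1 kcal/mol. The four members span a range of 8.1 kcal/mol between the lowest and the highest value of the barrier in electronic energy above the separated molecules at ωB97M-V/def2-TZVP//B3LYP-D3(BJ)/def2-SVP in the gas phase in the series.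

Now the whole step, from the separate molecules to the ring. For this quantity, in rising order of the reaction energy in electronic energy between the separate, relaxed molecules of the two sides at ωB97M-V/def2-TZVP//B3LYP-D3(BJ)/def2-SVP in the gas phase: the trifluoromethyl member, -14.5 kcal/mol, and the 1,3-dioxolan-2-yl member, -13.5 kcal/mol, about the same; the methoxymethyl member, -9.2 kcal/mol; the propyl member, -7.7 kcal/mol. Does the reaction energy go along with the barrier here?

Among the four members, in every pair that differs in both, the lower barrier in electronic energy above the separated molecules at ωB97M-V/def2-TZVP//B3LYP-D3(BJ)/def2-SVP in the gas phase goes with the lower reaction energy between the separate, relaxed molecules of the two sides; in one further pair the barrier differs though the reaction energy does not.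

Next come the two new bonds at the transition state. The bond orders are of Wiberg's kind, in the IAO basis, at B3LYP-D3(BJ)/def2-SVP. How far has each of them come in the reaction with the trifluoromethyl group? C7-C2 has made 45% of its change in bond order at the transition state of the trifluoromethyl member, and N9-N4 has made 28% of its change in bond order. C7-C2 is further along than N9-N4 at the transition state of the trifluoromethyl member. Turning to the other reaction drawn at the start, C7-C2 has made 46% of its change in bond order at the transition state of the propyl member, and N9-N4 has made 33% of its change in bond order. For the whole group, the transition state is early in all four members.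

What about the distances in those same two structures? The optimised geometries have C7-C2 measuring 1.99 Å at the transition state of the propyl member and C7-C2 measuring 1.99 Å at the transition state of the trifluoromethyl member. How long is the other new bond in all four? In the optimised structures, in rising order of the length of N9-N4 at the transition state: the propyl member, 2.16 Å, and the methoxymethyl member, 2.18 Å, about the same; the 1,3-dioxolan-2-yl member, 2.23 Å, and the trifluoromethyl member, 2.24 Å, about the same. Does the N9-N4 distance go along with the barrier here?

Among the four members, in every pair that differs in both, the lower barrier in electronic energy above the separated molecules at ωB97M-V/def2-TZVP//B3LYP-D3(BJ)/def2-SVP in the gas phase goes with the longer N9-N4 distance at the transition state; in two further pairs the barrier differs though that distance does not.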